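`Clc1ccc([C@H:3]2[CH2:7][CH:5]=[N:9]2)cc1`

Right, I start with what is drawn. C3 carries one hydrogen and the para-chlorophenyl group. Its ring neighbours are C7, a methylene carbon, and N9. C5 carries one hydrogen, with a double bond to N9 and a single bond to C7. So I count four ring atoms: C3, C7, C5, N9. C3 and C7 are the two saturated ring carbons. The aryl group stands on C3 and on no other ring atom. N9 has nothing on it beyond its two ring neighbours. C3 is drawn as a stereocentre.

Now the whole step as drawn: `Clc1ccc([C@H:3]2[CH2:7][CH:5]=[N:9]2)cc1>>Clc1ccc(/[CH:3]=[N:9]\[CH:5]=[CH2:7])cc1`.

I compare the two sides atom by atom. On the right the ring is gone, and I see an open chain: the aryl group, C3, N9, C5, C7. C3 still bears the aryl group and its hydrogen. C5 still bears its one hydrogen. C7 is now a methylene end. No hydrogen has moved, and C3 is no longer a stereocentre.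

The step drawn here, read from left to right, is a four-electron ring opening of a 1-azetine.

I go through the ring bond by bond. C7-C3 breaks. C7-C5 rises to a double bond. N9-C3 rises to a double bond. C5-N9 drops to a single bond. I check the ring once more. C7-C3 lies opposite C5-N9. C7-C5 lies opposite N9-C3. One link is lost, and the other three stay as links between the same atoms. No new link appears between atoms that were apart.

That settles the drawing. What stays open is this. How long is C7-C3 at the points I pick on the path? Where does the transition state lie? In how many stages do the bonds change? How do the two ends of the path compare? How high is the barrier?

I fix my terms now. Unless something else is named, an energy here is an electronic energy at B3LYP-D3(BJ)/def2-SVP in the gas phase, and a barrier is counted from the minimum at the reactant end of the path. By bond order is meant the Wiberg bond order in the IAO basis.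

I begin inside the ring, at the one link that breaks, and I read its length and its order.

1% into the stretch of the path in which the bonds change, the electronic energy at B3LYP-D3(BJ)/def2-SVP in the gas phase stands at 10.4 kcal/mol above the minimum at the reactant end of the path; C7-C3 is 1.75 Å long (bond order 0.91).

Next I look for the top of the path. Where is it?

The transition state lies at 41% of the stretch of the path in which the bonds change. Judged by how far the bond changes have come, the transition state is central.

And the stages? I want that settled too, for all four bonds at once.

Along the path the bonds change in one stage.

I stay at the top now. I go back to the same link, and I read the same two values there.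

41% into the stretch of the path in which the bonds change, the electronic energy at B3LYP-D3(BJ)/def2-SVP in the gas phase stands at 34.5 kcal/mol above the minimum at the reactant end of the path; C7-C3 is 2.16 Å long (bond order 0.53).

At 41% of that stretch the path is not yet at its end: the energy there lies 42.1 kcal/mol above the minimum at the product end of the path. The calculation finds a reaction energy in electronic energy between the minima at the two ends of the path at B3LYP-D3(BJ)/def2-SVP in the gas phase that comes to -7.6 kcal/mol.

How high is the barrier?

The climb comes out as a 34.5 kcal/mol barrier in electronic energy above the minimum at the reactant end of the path at B3LYP-D3(BJ)/def2-SVP in the gas phase. Beside it stands a 39.2 kcal/mol barrier in electronic energy above the minimum at the reactant end of the path at ωB97M-V/def2-TZVP//B3LYP-D3(BJ)/def2-SVP in the gas phase.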